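Let us put the step on the board: `Cc1c[c:8]2c(cc1F)[c:7]([C:2](=[O:9])[O-:4])[n:10][o:6]2>>Cc1c[c:8]([O-:6])c([C:7]#[N:10])cc1F.[C:2](=[O:9])=[O:4]`. On C7 sits the carboxylate group, through C2, with O4 and O9 as its two oxygens. C7 is also bonded to N10, N10 to O6, and O6 to C8. The molecule has a five-membered ring fused to a six-membered ring, and the six-membered ring carries a methyl group and a fluorine, neither of them on a reacting atom.

As drawn, from left to right, this step is a Kemp decarboxylation, in which a 1,2-benzisoxazole-3-carboxylate loses carbon dioxide as the N-O bond breaks, drawn as one step.

Two bonds have to break: C2-C7, which releases C2 with O4 and O9 as carbon dioxide, and N10-O6, which opens the ring. C7-N10 rises to a triple bond in the cyano group, C2-O4 rises to a double bond in carbon dioxide, and O6 ends as an anionic oxygen on C8. So we have questions to put. Is there an intermediate between these two breakings? Which bond moves first, and where does the negative charge go?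

The path runs in one stage. For our bookkeeping, by bond order is meant the Wiberg bond order in the IAO basis, by charge the IAO charge, at B3LYP-D3(BJ)/ma-def2-SVP (with p functions on hydrogen). We begin with the reactant, which has a C2-C7 distance of 1.53 Å at the reactant end of the path and an N10-O6 distance of 1.40 Å. The saddle point, with a single imaginary frequency of 410i cm-1, has 1.81 Å for C2-C7 and 2.12 Å for N10-O6 at the transition state.

How far has each bond travelled there? C2-C7 has covered 46% of the way to its product bond order, and N10-O6 has covered 67% of the way to its product bond order. Reading the same point another way, the bond order of N10-O6 at the transition state, 0.36, is smaller than that of C2-C7, 0.50. As for the sequence, along the path N10-O6 changes before C2-C7. Now we place the saddle point between the two ends: the two breaking bonds have made 57% of their change in bond order on average at the transition state, and the transition state is central.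

What about the bonds that gain order? The transition state has C7-N10 with a bond order of 2.14 at the transition state and O6-C8 with a bond order of 1.34.

And the charge? On the oxygen of the opening ring, the calculation places a charge of -0.20 e on O6 at the reactant end of the path and a charge of -0.52 e on O6 at the transition state.

Now we can ask how high the climb is. The setting, unless another is named: electronic energy, ωB97M-V/def2-TZVP//B3LYP-D3(BJ)/ma-def2-SVP (with p functions on hydrogen), a conductor-like polarizable continuum model of acetonitrile, with a barrier measured from the minimum at the reactant end of the path; the geometries were optimised in that medium too. The calculation arrives at a barrier that comes to 29.5 kcal/mol in electronic energy above the minimum at the reactant end of the path at ωB97M-V/def2-TZVP//B3LYP-D3(BJ)/ma-def2-SVP (with p functions on hydrogen) in a conductor-like polarizable continuum model of acetonitrile.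

Where does the step end? With the cyano product and carbon dioxide, we arrive at a -23.0 kcal/mol reaction energy in electronic energy between the minima at the two ends of the path at ωB97M-V/def2-TZVP//B3LYP-D3(BJ)/ma-def2-SVP (with p functions on hydrogen) in a conductor-like polarizable continuum model of acetonitrile.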